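As drawn, `CC(C)O[C:7](/[CH:8]=[N:1]/C)=[CH:6]/[O:4][C:5](C)=O>>CC(C)O/[C:7](=[CH:8]/[N:1](C)[C:5](C)=O)[CH:6]=[O:4]`, an acetyl group sits on O4 and a methyl group sits on N1. As drawn, from left to right, this step is a 1,5-shift of an acyl group from oxygen to nitrogen. The reactant is an enol ester that also carries an imine. O4 is bonded to C6, which bears one hydrogen and is double-bonded to C7. C7 bears an isopropoxy group and is single-bonded to C8. C8 bears one hydrogen and is double-bonded to N1. C5 is the carbonyl carbon of the acetyl group, with its methyl group and its doubly bound oxygen. In this step N1-C5 forms and O4-C5 breaks. C6-O4 rises to a double bond, and C7-C6 drops to a single bond. C8-C7 rises to a double bond, and N1-C8 drops to a single bond. The product has a new aldehyde group at C6 and a new amide at N1, which now bears the acetyl group, the methyl group and C8. Electronic energies in the gas phase, barriers from the reactant at its lowest located minimum; both levels on geometries from B3LYP-D3(BJ)/def2-SVP. -0.5 kcal/mol: by so much this step's barrier moves from M06-2X/def2-TZVP, 16.5 kcal/mol, to ωB97M-V/def2-TZVP, 16.0 kcal/mol. Eight of ten of the 146 steps of its class computed alike show a move between -1.8 kcal/mol and -0.5 kcal/mol, with a median of -0.9 kcal/mol: this step lies at the upper edge of that span. An estimate for a next step of the class computed alike: its barrier at M06-2X/def2-TZVP and the class's median on top, 0.9 kcal/mol either way, for the barrier at ωB97M-V/def2-TZVP; eight of ten or more of the counted steps bear that out. This step's own barriers, 16.5 kcal/mol at M06-2X/def2-TZVP and 16.0 kcal/mol at ωB97M-V/def2-TZVP, differ by 0.5 kcal/mol; adding the median gives 15.6 kcal/mol and leaves 0.4 kcal/mol: within the allowance. The 146 steps counted include this step.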